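`[CH:3]#[N+:1][CH2-:2].C/[CH:8]=[CH:9]\C=O`

Two bonds have to be made, C3-C9 and C2-C8, and no bond is drawn as broken: `[CH:3]#[N+:1][CH2-:2].C/[CH:8]=[CH:9]\C=O>>C[C@@H:8]1[CH2:2][N:1]=[CH:3][C@@H:9]1C=O`. C2 is the methylene carbon on N1, and C3 is the carbon on the other side of N1. C8 carries the methyl group, and C9 carries the carbonyl group. C9-C8 drops to a single bond, and N1-C3 drops from a triple to a double bond. C2, N1, C3, C9 and C8 close up, so the drawn product has a five-membered ring. As drawn, from left to right, this step is a 1,3-dipolar cycloaddition of a nitrile ylide to an alkene.

I commit to that picture of the step and ask the open question: how high is the saddle point? The transition state in the calculation has the aldehyde carbonyl group s-trans to the reacting C9-C8 double bond. The saddle point and the minima on both sides were optimised at B3LYP-D3(BJ)/def2-SVP, and every other level here is a single point on those geometries. The level is B3LYP-D3(BJ)/def2-SVP in the gas phase, the energies are given in electronic energy and a barrier is counted from the separated molecules, unless something else is named. I start with a 2.8 kcal/mol barrier in electronic energy above the separated molecules at B3LYP-D3(BJ)/def2-SVP in the gas phase.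

What do the other levels give for this one saddle point? I take them name by name. Next I write down a 1.6 kcal/mol barrier in electronic energy above the separated molecules at PBE0-D3(BJ)/def2-SVP//B3LYP-D3(BJ)/def2-SVP in the gas phase, and beside it a 6.3 kcal/mol barrier in electronic energy above the complex of the two partners at PBE0-D3(BJ)/def2-SVP//B3LYP-D3(BJ)/def2-SVP in the gas phase. The depth of the complex is no sharp number here: in a double-zeta basis close partners borrow each other's basis functions, and that lowers both the complex and the transition state by a few kcal/mol against the separated molecules. I close that entry and turn to the next name on my list. The calculation then offers a 4.2 kcal/mol barrier in electronic energy above the separated molecules at ωB97M-V/def2-TZVP//B3LYP-D3(BJ)/def2-SVP in the gas phase. Then comes a 3.8 kcal/mol barrier in electronic energy above the separated molecules at ωB97X-D/6-311+G(d,p)//B3LYP-D3(BJ)/def2-SVP in the gas phase.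

Now the other end of the step: how much energy lies between the two sides? I begin with a reaction energy of -64.6 kcal/mol in electronic energy between the separate, relaxed molecules of the two sides at B3LYP-D3(BJ)/def2-SVP in the gas phase. Next I set down a reaction energy of -75.0 kcal/mol in electronic energy between the separate, relaxed molecules of the two sides at PBE0-D3(BJ)/def2-SVP//B3LYP-D3(BJ)/def2-SVP in the gas phase. The next entry is a reaction energy of -72.9 kcal/mol in electronic energy between the separate, relaxed molecules of the two sides at ωB97M-V/def2-TZVP//B3LYP-D3(BJ)/def2-SVP in the gas phase. I finish this list with a reaction energy of -72.8 kcal/mol in electronic energy between the separate, relaxed molecules of the two sides at ωB97X-D/6-311+G(d,p)//B3LYP-D3(BJ)/def2-SVP in the gas phase.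

How large is each shift against the geometry's own level? I keep the same order of names. From B3LYP-D3(BJ)/def2-SVP to PBE0-D3(BJ)/def2-SVP//B3LYP-D3(BJ)/def2-SVP the barrier, counted from the separated molecules, falls by 1.2 kcal/mol; both barriers are in electronic energy in the gas phase. I write that one down and turn to the next pair. From B3LYP-D3(BJ)/def2-SVP to ωB97M-V/def2-TZVP//B3LYP-D3(BJ)/def2-SVP the barrier, counted from the separated molecules, rises by 1.4 kcal/mol; both barriers are in electronic energy in the gas phase. One pair remains on my list. From B3LYP-D3(BJ)/def2-SVP to ωB97X-D/6-311+G(d,p)//B3LYP-D3(BJ)/def2-SVP the barrier, counted from the separated molecules, moves by 1.0 kcal/mol: the two values count as about the same; both barriers are in electronic energy in the gas phase.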